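`F/[CH:7]=[CH:4]/[CH:2]=[CH2:9].O=C(C(F)(F)F)[CH:6]=[CH2:8]`

Before any number is trusted, it has to be clear what is being counted. The bonds change in a ring of six reacting atoms: C9, C2, C4 and C7 of the diene `[CH2:9]=[CH:2]/[CH:4]=[CH:7]/F`, and C6 and C8 of the enone `[CH2:8]=[CH:6]C(=O)C(F)(F)F`. C9-C8 forms and C7-C6 forms. C9-C2 drops to a single bond, C4-C7 drops to a single bond, C8-C6 drops to a single bond, and C2-C4 rises to a double bond. The diene is s-cis and the approach is exo. The product `O=C([C@@H:6]1[CH2:8][CH2:9][CH:2]=[CH:4][C@H:7]1F)C(F)(F)F` carries the fluorine on C7 and the trifluoroacetyl group on the neighbouring C6.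

How high is the saddle point, and does one number say it? A convention comes in front of every value: what follows is electronic energy at ωB97M-V/def2-TZVP on geometries from B3LYP-D3(BJ)/def2-SVP in the gas phase wherever nothing else is named, with each barrier counted from the separated molecules. Under that convention the climb comes out as a 14.2 kcal/mol barrier in electronic energy above the separated molecules at ωB97M-V/def2-TZVP//B3LYP-D3(BJ)/def2-SVP in the gas phase.

Which kind of energy is meant? Zero-point energy is the vibrational energy that a molecule keeps even in its quietest state. With it included, the calculation gives a 16.2 kcal/mol barrier in electronic energy with zero-point energy above the separated molecules at ωB97M-V/def2-TZVP//B3LYP-D3(BJ)/def2-SVP in the gas phase. What does the thermal correction do? The enthalpy version is a 15.3 kcal/mol barrier in enthalpy above the separated molecules at ωB97M-V/def2-TZVP//B3LYP-D3(BJ)/def2-SVP in the gas phase. And the free energy? Here the same saddle point shows a 29.8 kcal/mol barrier in free energy (harmonic, 1 atm) above the separated molecules at ωB97M-V/def2-TZVP//B3LYP-D3(BJ)/def2-SVP in the gas phase. How are the low modes handled? Treated the other way, they lead to a 30.3 kcal/mol barrier in free energy (low modes after Grimme, 1 atm) above the separated molecules at ωB97M-V/def2-TZVP//B3LYP-D3(BJ)/def2-SVP in the gas phase. Which standard state is used? The change of state yields a 27.9 kcal/mol barrier in free energy (harmonic, 1 M) above the separated molecules at ωB97M-V/def2-TZVP//B3LYP-D3(BJ)/def2-SVP in the gas phase, and with both changes made the result is a 28.4 kcal/mol barrier in free energy (low modes after Grimme, 1 M) above the separated molecules at ωB97M-V/def2-TZVP//B3LYP-D3(BJ)/def2-SVP in the gas phase.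

What does the choice of level do when the geometries stay fixed? Side by side, keeping the structures of the saddle point and of the minima on both sides as B3LYP-D3(BJ)/def2-SVP gave them, the barrier in electronic energy above the separated molecules in the gas phase is 5.8 kcal/mol at B3LYP-D3(BJ)/def2-SVP, 4.9 kcal/mol at B3LYP-D3(BJ)/6-31G(d), 10.3 kcal/mol at B3LYP-D3(BJ)/def2-TZVP, 14.2 kcal/mol at ωB97X-D/def2-TZVP and 14.2 kcal/mol at ωB97M-V/def2-TZVP. Against the geometry's own level, going from B3LYP-D3(BJ)/def2-SVP to B3LYP-D3(BJ)/6-31G(d)//B3LYP-D3(BJ)/def2-SVP, in electronic energy in the gas phase, moves the barrier, counted from the separated molecules, by 0.9 kcal/mol, which counts as about the same. With the triple-zeta basis, going from B3LYP-D3(BJ)/def2-SVP to B3LYP-D3(BJ)/def2-TZVP//B3LYP-D3(BJ)/def2-SVP, in electronic energy in the gas phase, raises the barrier, counted from the separated molecules, by 4.6 kcal/mol. Changing the functional as well, going from B3LYP-D3(BJ)/def2-SVP to ωB97X-D/def2-TZVP//B3LYP-D3(BJ)/def2-SVP, in electronic energy in the gas phase, raises the barrier, counted from the separated molecules, by 8.4 kcal/mol.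

What does a surrounding medium do? For the one toluene model, going from the gas phase to a conductor-like polarizable continuum model of toluene at B3LYP-D3(BJ)/def2-SVP, in electronic energy, moves the barrier, counted from the separated molecules, by 0.1 kcal/mol, which counts as about the same. For the other toluene model, going from the gas phase to the SMD (solvation model based on density) continuum model of toluene at B3LYP-D3(BJ)/def2-SVP, in electronic energy, moves the barrier, counted from the separated molecules, by 0.5 kcal/mol, which counts as about the same. For acetonitrile, going from the gas phase to a conductor-like polarizable continuum model of acetonitrile at B3LYP-D3(BJ)/def2-SVP, in electronic energy, moves the barrier, counted from the separated molecules, by 0.3 kcal/mol, which counts as about the same.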